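A: Take the structures: `O=[c:7]1[o:1][c:8](-c2ccc(-c3ccccc3)o2)[n:3][s:4]1>>O=[C:7]=[O:1].c1ccc(-c2ccc([C:8]#[N+:3][S-:4])o2)cc1`. The forecaster thought that the loss of a very stable small molecule would drive the ring apart.

B: Which atoms are we talking about?

A: The reactant holds a five-membered ring. Around it run O1, C7, S4, N3 and C8, in that sequence. C7 carries an oxygen outside the ring, and C8 carries a furan ring that bears a phenyl group. As drawn, C8-O1 and S4-C7 break. C7 stays joined to O1 and to its outer oxygen, and C7-O1 rises to a double bond, so carbon dioxide leaves. In the other product C8-N3 rises to a triple bond, with a formal positive charge on N3 and a formal negative charge on the terminal S4.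

B: What name does the step carry?

A: As drawn, from left to right, this step is a loss of carbon dioxide from a 1,3,4-oxathiazol-2-one to a nitrile sulfide.

B: And what cost did the forecaster see in it?

A: The forecaster reasoned that the barrier would come mostly from stretching two ring bonds before the new pi system was formed. It expected conjugation from the furyl ring to lower that barrier somewhat.

B: What about the shape of the saddle point?

A: The forecaster judged that the longer and softer sulfur-carbon bond would stretch about as much as the carbon-oxygen bond. It pictured a saddle point near the middle of the path, with neither fragment yet fully formed.

B: Start with the carbon-oxygen bond. How long is it in the ring, and how long at the saddle point?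

A: The calculation shows a C8-O1 distance of 1.37 Å at the reactant end of the path and a C8-O1 distance of 2.04 Å at the transition state. The forecast of 1.95 Å for C8-O1 came out 0.09 Å too short, which counts as a hit.

B: And the sulfur-carbon bond?

A: The same two points carry an S4-C7 distance of 1.79 Å at the reactant end of the path and an S4-C7 distance of 2.19 Å at the transition state. The forecast of 2.20 Å for S4-C7 came out 0.01 Å too long, which counts as a hit.

B: How many stages are there, and what moves at the saddle point?

A: The path runs in one stage, through a saddle point with a single imaginary frequency of 432i cm-1. C8-O1 makes up 61% of the stretching of the two breaking bonds in the imaginary mode, while S4-C7 makes up 39% of the stretching of the two breaking bonds in the imaginary mode.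

B: What about the bonding itself?

A: Here by bond order is meant the Wiberg bond order in the IAO basis, by charge the IAO charge, at B3LYP-D3(BJ)/def2-SVP. The optimised saddle point has a C8-O1 bond order of 0.28 at the transition state and an S4-C7 bond order of 0.53. Beside them stand a C8-N3 bond order of 2.19 and a C7-O1 bond order of 1.54.

B: How far is that along each bond's own change?

A: C8-O1 has made 73% of its change in bond order, and S4-C7 has made 49% of its change in bond order. The forecaster expected these bonds to stretch about equally, but C8-O1 has gone further than S4-C7.

B: Where does that leave the saddle point on the path?

A: On average the two breaking bonds stand at 61% of their change in bond order. The blind forecast that the transition state would be central does not hold: the saddle point is late.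

B: What do the atoms of the ring carry?

A: For sulfur the calculation has a charge of 0.35 e on S4 at the reactant end of the path beside a charge of 0.11 e on S4 at the transition state. The ring oxygen has a charge of -0.30 e on O1 at the reactant end of the path beside a charge of -0.43 e on O1 at the transition state.

B: Now the energies. What lies between the two ends of the path?

A: Take this as the convention: what follows is electronic energy at PBE0-D3(BJ)/def2-TZVP on geometries from B3LYP-D3(BJ)/def2-SVP in the gas phase wherever nothing else is named, with each barrier counted from the minimum at the reactant end of the path. The step carries a reaction energy in electronic energy between the minima at the two ends of the path at PBE0-D3(BJ)/def2-TZVP//B3LYP-D3(BJ)/def2-SVP in the gas phase that comes to 17.1 kcal/mol.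

B: And how high is the climb to the saddle point?

A: The computed path has a 42.1 kcal/mol barrier in electronic energy above the minimum at the reactant end of the path at PBE0-D3(BJ)/def2-TZVP//B3LYP-D3(BJ)/def2-SVP in the gas phase. The blind forecast of 34.0 kcal/mol for the barrier in electronic energy above the minimum at the reactant end of the path at PBE0-D3(BJ)/def2-TZVP//B3LYP-D3(BJ)/def2-SVP in the gas phase came out 8.1 kcal/mol too low.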